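`Fc1ccc([C:2]#[N+:3][O-:9])cc1.C/[CH:7]=[CH:1]/C>>C[C@@H:7]1[C:2](c2ccc(F)cc2)=[N:3][O:9][C@H:1]1C`

`Fc1ccc([C:2]#[N+:3][O-:9])cc1.C/[CH:1]=[CH:7]/C(F)(F)F>>C[C@H:1]1[O:9][N:3]=[C:2](c2ccc(F)cc2)[C@@H:7]1C(F)(F)F`

As drawn, from left to right, either reaction is a 1,3-dipolar cycloaddition of a nitrile oxide to an alkene.

The one change between the two structures is the group on C7: the methyl member has a methyl group there, and the trifluoromethyl member has a trifluoromethyl group. The rest of the drawing is shared. The nitrile oxide is the same molecule in both reactions. It is a chain of C2, N3 and O9, with a triple bond between C2 and N3, a formal plus charge on N3 and a formal minus charge on O9. A benzene ring sits on C2 and carries a fluorine atom at the position opposite C2. In each alkene, the double bond joins C1 and C7 and is drawn trans, and C1 carries a methyl group and one hydrogen.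

Two new bonds form in each reaction, C2-C7 and O9-C1, and no bond is drawn as breaking. In the same step, C7-C1 drops to a single bond and C2-N3 goes from a triple bond to a double bond. The changed group therefore stands directly on a reacting atom: C7 is the carbon that takes on the new bond to C2. Each product is a five-membered ring of C1, O9, N3, C2 and C7, and it carries no formal charges. The fluorinated benzene ring stays on C2, the methyl group on C1 and the changed group on C7.

Two barriers that lie 1.0 kcal/mol or less apart count as too close to call; both members' barriers are counted from the separated molecules; each structure is the one optimised at B3LYP-D3(BJ)/def2-SVP, whatever the level of its energy; every barrier below is an electronic energy in the gas phase.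

At B3LYP/def2-SVP the calculation gives 18.0 kcal/mol for the methyl member and 16.5 kcal/mol for the trifluoromethyl member; the gap is 1.5 kcal/mol, and the lower barrier is the trifluoromethyl member's.

The methyl member's barrier stands at 9.9 kcal/mol and the trifluoromethyl member's at 8.3 kcal/mol at B3LYP-D3(BJ)/def2-SVP; between the two lies a gap of 1.6 kcal/mol, the trifluoromethyl member being the lower.

Set against B3LYP/def2-SVP, B3LYP-D3(BJ)/def2-SVP moves the methyl member's barrier by -8.1 kcal/mol and the trifluoromethyl member's by -8.2 kcal/mol; taken as the trifluoromethyl member's barrier less the methyl member's, the gap is -1.5 kcal/mol at B3LYP/def2-SVP and -1.6 kcal/mol at B3LYP-D3(BJ)/def2-SVP, a move of 0.1 kcal/mol.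

Among 781 counted pairs that 884 reactions of the class form, a barrier's move has a median size of 7.6 kcal/mol, a gap's move one of 0.5 kcal/mol, and eight of ten gaps move by no more than 1.2 kcal/mol; counted over the 420 pairs whose gap is called at B3LYP/def2-SVP: the same order at B3LYP-D3(BJ)/def2-SVP in 353, the other order in 8, too close to call in 59; the count takes in this pair too.

As for a further pair of this class, the gap at B3LYP/def2-SVP carries over to B3LYP-D3(BJ)/def2-SVP as it is, within 1.2 kcal/mol in eight cases of ten; against a gap's 0.5 kcal/mol, a barrier's own median move is 7.6 kcal/mol: twice as much or more; these numbers are on the change of level alone, not on how true either level is.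

This pair's own move of the gap, 0.1 kcal/mol, lies within the 1.2 kcal/mol that covers eight cases of ten; the trifluoromethyl member has the lower barrier at B3LYP/def2-SVP and at B3LYP-D3(BJ)/def2-SVP alike: the order holds.

How often such an estimate holds was counted on some computed cases of the class; for further cases it may hold less often.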